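Two bonds have to break in `CCC(=O)[C:4]1=[C:8](OC)[CH2:2][O:1][C:5](=O)[CH2:6]1>>CCC(=O)[C:4]([C:8](OC)=[CH2:2])=[CH2:6].O=[C:5]=[O:1]`: C6-C5 and C2-O1, both in the six-membered ring of the reactant. That ring runs through C4, C8, C2, O1, C5 and C6, with a carbonyl oxygen on C5, a methoxy group on C8 and a propanoyl group on C4. The four remaining ring bonds change their order. C6-C4 rises to a double bond, and so does C8-C2. O1-C5 rises to a double bond in the departing carbon dioxide. C4-C8 drops to a single bond. As drawn, from left to right, this step is a retro-hetero-Diels-Alder loss of carbon dioxide from a 3,6-dihydro-2-pyranone to a diene.

What has to be known before any height is quoted? A sceptic asks where the structures come from. The saddle point and the minima on both sides were optimised at B3LYP-D3(BJ)/def2-SVP, and the other two levels are single points on those geometries. That leaves several questions open. How high is the barrier at the level of the geometry? What do the two single points give for it? Where does the step end at each level? And how large is each shift? Barriers are counted from the reactant at its lowest located minimum; unless something else is named they are given in electronic energy, in the gas phase, at B3LYP-D3(BJ)/def2-SVP.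

Take the level of the geometry to begin with. The reactant has to pass a 45.7 kcal/mol barrier in electronic energy above the reactant at its lowest located minimum at B3LYP-D3(BJ)/def2-SVP in the gas phase. What does the next level give on the same geometries? On those geometries the reactant faces a 52.5 kcal/mol barrier in electronic energy above the reactant at its lowest located minimum at M06-2X/6-311+G(d,p)//B3LYP-D3(BJ)/def2-SVP in the gas phase. The remaining level still has to be heard, and there the step faces a 50.0 kcal/mol barrier in electronic energy above the reactant at its lowest located minimum at ωB97X-D/6-311+G(d,p)//B3LYP-D3(BJ)/def2-SVP in the gas phase.

A barrier leaves the end of the step unknown, and the two sides need weighing as well. The level of the geometry has a reaction energy of 2.9 kcal/mol in electronic energy between the separate, relaxed molecules of the two sides at B3LYP-D3(BJ)/def2-SVP in the gas phase. The next level yields a reaction energy of 0.4 kcal/mol in electronic energy between the separate, relaxed molecules of the two sides at M06-2X/6-311+G(d,p)//B3LYP-D3(BJ)/def2-SVP in the gas phase. The remaining level yields a reaction energy of -1.2 kcal/mol in electronic energy between the separate, relaxed molecules of the two sides at ωB97X-D/6-311+G(d,p)//B3LYP-D3(BJ)/def2-SVP in the gas phase.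

One question is left: what is the size of each shift in the barrier, taken in the same order of levels? In electronic energy in the gas phase, the change from B3LYP-D3(BJ)/def2-SVP to M06-2X/6-311+G(d,p)//B3LYP-D3(BJ)/def2-SVP raises the barrier, counted from the reactant at its lowest located minimum, by 6.8 kcal/mol. For the remaining level, in electronic energy in the gas phase, the change from B3LYP-D3(BJ)/def2-SVP to ωB97X-D/6-311+G(d,p)//B3LYP-D3(BJ)/def2-SVP raises the barrier, counted from the reactant at its lowest located minimum, by 4.2 kcal/mol.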